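The chloro member is drawn as `C/[CH:5]=[CH:3]/Cl.Clc1ccc([C:6](=[O:9])[O:7][OH:1])cc1>>C[C@H:5]1[C@H:3](Cl)[O:1]1.Clc1ccc([C:6]([OH:9])=[O:7])cc1`, and the hydroxymethyl member as `C/[CH:5]=[CH:3]/CO.Clc1ccc([C:6](=[O:9])[O:7][OH:1])cc1>>C[C@@H:5]1[C@@H:3](CO)[O:1]1.Clc1ccc([C:6]([OH:9])=[O:7])cc1`. The pair shown is made of two reactions of a single class: each time, from left to right as drawn, an epoxidation of an alkene by a peracid (the Prilezhaev reaction). Both reactions use the same peracid, `Clc1ccc([C:6](=[O:9])[O:7][OH:1])cc1`, on the left-hand side and give the same carboxylic acid, `Clc1ccc([C:6]([OH:9])=[O:7])cc1`, on the right-hand side. Beside the peracid, the chloro member has the alkene `C/[CH:5]=[CH:3]/Cl` on the left and the epoxide `C[C@H:5]1[C@H:3](Cl)[O:1]1` on the right; the hydroxymethyl member has the alkene `C/[CH:5]=[CH:3]/CO` on the left and the epoxide `C[C@@H:5]1[C@@H:3](CO)[O:1]1` on the right. Each epoxide is a three-membered ring of two carbons and one oxygen. The bond changes are the same in both members. The right-hand side has C5-O1 and C3-O1 as new bonds, which place O1 in the ring, and H1-O9 forms in the acid. O1-H1 and O1-O7 are lost. C5-C3 drops to a single bond. In the acid, C6-O9 drops to a single bond and O7-C6 rises to a double bond. The one group changed is the group on C3: a chlorine atom in the chloro member, a hydroxymethyl group in the hydroxymethyl member. On both sides of each reaction this group sits directly on C3, an atom whose bonds change: an alkene carbon on the left, a ring carbon on the right. In the hydroxymethyl member the methylene carbon of the group is the atom bonded to C3, and the hydroxyl oxygen is bonded to that methylene carbon. Reactants and products keep the structures optimised at B3LYP-D3(BJ)/def2-SVP, at whichever level their energy is computed; the reaction energies compared are electronic ones, for the gas phase; two reaction energies within 1.0 kcal/mol of each other are too close to call; otherwise the more negative one is named as the lower; one definition serves both members: right-hand side less left-hand side, taken between the separate, relaxed molecules of the two sides. At B3LYP/def2-SVP the chloro member shows a reaction energy of -50.9 kcal/mol, the hydroxymethyl member one of -53.5 kcal/mol, so that the hydroxymethyl member lies 2.6 kcal/mol lower. The reaction energies at B3LYP-D3(BJ)/def2-SVP are -50.7 kcal/mol (the chloro member) and -53.5 kcal/mol (the hydroxymethyl member), so that the hydroxymethyl member lies 2.8 kcal/mol lower. The hydroxymethyl member's reaction energy less the chloro member's equals the energy of an exchange on paper, in which the hydroxymethyl member's reaction runs forwards and the chloro member's backwards. Between B3LYP/def2-SVP and B3LYP-D3(BJ)/def2-SVP the shifts in reaction energy are +0.2 kcal/mol for the chloro member, 0.0 kcal/mol for the hydroxymethyl member; with its sign, the difference is -2.6 kcal/mol before and -2.8 kcal/mol after the change, 0.2 kcal/mol apart. From 492 reactions of this class 756 pairs were formed and counted: this change of level shifts a reaction energy by 0.1 kcal/mol and the difference within a pair by 0.1 kcal/mol, median sizes; in eight pairs out of ten the difference changes by at most 0.2 kcal/mol; ranking is possible at B3LYP/def2-SVP for 426 pairs: at B3LYP-D3(BJ)/def2-SVP the ranking comes out the same in 410, opposite in none, too close to call in 16; this pair is one of the pairs counted for the class. Looking ahead to the next pair of this class, take the difference as it stands at B3LYP/def2-SVP and use that value at B3LYP-D3(BJ)/def2-SVP: eight pairs out of ten stay within 0.2 kcal/mol; in 410 of the 426 ranked pairs the lower member stays the same; for a single reaction energy the median shift, 0.1 kcal/mol, is not above the 0.1 kcal/mol by which a difference changes; the counts compare one setting with the other and give no verdict on either level. Held against that rule, this pair's difference changes by 0.2 kcal/mol, within the rule's 0.2 kcal/mol; the ranking is the same both times: the hydroxymethyl member lies lower at B3LYP/def2-SVP and at B3LYP-D3(BJ)/def2-SVP.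

How often such an estimate holds was counted on some computed cases of the class; for further cases it may hold less often.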